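`C/[N:8]=[C:3](\C(F)(F)F)[O:2][c:6]1ccc(-c2ccco2)cc1`

A trifluoromethyl group on C3, a methyl group on N8 and a para-substituted aryl ring on O2 are what the drawn reaction places at its reacting atoms: `C/[N:8]=[C:3](\C(F)(F)F)[O:2][c:6]1ccc(-c2ccco2)cc1>>C[N:8]([C:3](C(F)(F)F)=[O:2])[c:6]1ccc(-c2ccco2)cc1`. On the left stands an aryl imidate. C3 carries three substituents: the trifluoromethyl group, O2 through a single bond and N8 through a double bond. N8 carries the methyl group as its one other substituent, and O2 links C3 to C6. C6 is a carbon of a six-membered benzene ring, and the position para to C6 bears a furan ring, joined through the carbon next to the furan oxygen. None of the four labelled atoms carries a hydrogen. On the right stands a tertiary amide of trifluoroacetic acid. N8 now carries three substituents, the methyl group, C3 and C6, and C3 is a carbonyl carbon with O2 as its oxygen and the trifluoromethyl group still in place. Both molecules are built from the same atoms: one molecule goes in, one comes out, and no other species is drawn. The step drawn here, read from left to right, is a Chapman rearrangement.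

The aryl group moves from oxygen to nitrogen, and the account of the step runs through four bonds. C6-N8 forms, joining the ring carbon to the nitrogen that carries the methyl group. C6-O2 breaks, parting the ring carbon from the oxygen that held it in the reactant. O2-C3 rises to a double bond, which makes O2 the carbonyl oxygen of the amide. C3-N8 drops to a single bond, the amide bond of the product. One bond forms, one breaks and two change their order, and all four lie among the atoms C6, O2, C3 and N8. The bond from C3 to the trifluoromethyl carbon and the bond from N8 to the methyl carbon appear on both sides of the reaction. The benzene ring keeps its six carbons and its para substituent, and the furan ring stands unchanged on that position. At C6 the change is an exchange of one neighbour, O2, for another, N8.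

At B3LYP-D3(BJ)/def2-SVP in the gas phase: electronic energies, counted from the minimum at the reactant end of the path; a bond's progress is the share made of its change in Wiberg bond order between the path's two ends. 43.6 kcal/mol up to the saddle point, -20.0 kcal/mol from end to end of the path. The saddle point has C6-N8 at 1.92 Å (bond order 0.46) and C6-O2 at 1.80 Å (bond order 0.50). 47%: so far, on the mean, the two forming and breaking bonds have come at the saddle point; over 111 steps of the class, computed alike, the median is 46%, and the middle eight tenths run from 45% to 47%: this step lies at the upper edge of that span, within a point of its end. Halved at the median of their reaction energies, -18.7 kcal/mol, these steps show a median of 46% at the saddle points of the more downhill half and of 46% in the other half: within a point of each other: in this class the two halves do not part; this step is of the more downhill half. Three classes, computed alike and ordered by their median reaction energies, each with that median and, behind it, the median of how far the bonds have come at its saddle points: 298 steps of the kind a 1,3-dipolar cycloaddition of an azimine to an alkyne: -50.3 kcal/mol, 30%; this step's own class, 111 steps: -18.7 kcal/mol, 46%; 48 steps of the kind a Nazarov cyclisation: -4.2 kcal/mol, 43%. A next step of this step's class has one point to allow for around the class's median: eight of ten or more of its steps keep within that.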